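We look first at what sits on the reacting atoms in `N#C[C:1]1=[CH:9][CH:6]=[CH:8]CC1.COC(=O)[C:7]#[C:4]C>>COC(=O)[C:7]1=[C:4](C)[C@@:1]2(C#N)CC[C@@H:8]1[CH:6]=[CH:9]2`. C1 carries the cyano group and is a ring carbon, double-bonded to C9. C8, at the far end of the diene, bears one hydrogen and is joined to a ring methylene. On the alkyne, C7 carries the ester group and C4 carries a methyl group.

The step drawn here, read from left to right, is a Diels-Alder reaction with an alkyne as the dienophile.

Turning an acyl group about its bond to the alkyne carbon can give more than one saddle point, and only one of them is given here, so its barrier is not shown to be the lowest; in a check of twelve reactions of ester and ketone alkynes (b3lyp-d3bj with def2-svp, three starts each, one group turned) two or three were found, the next about as high as the lowest on ten.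

Two bonds form, C1-C4 and C8-C7. C9-C6 rises to a double bond, while C1-C9 and C6-C8 drop to single bonds. C4-C7 goes from the triple bond of the drawing to a double bond. The new ring runs through C1, C9, C6, C8, C7 and C4, six atoms.

How high should the climb be? From the structures alone the forecaster reasoned that the ester group on C7 should lower the barrier. It reasoned that the methyl group on C4 should partly cancel that help. The cyano group on C1 was thought to slow the addition. The forecaster judged the pairing of cyano-bearing C1 with methyl-bearing C4 to be the electronically less favoured one. The ring would hold the diene ready at no conformational penalty, but bending the alkyne substituents away should cost distortion energy. The forecaster concluded that the barrier should stand noticeably above what a cyclopentadiene with an unsubstituted alkynoate would show. For the reaction energy the forecaster reasoned that two pi bonds traded for two sigma bonds should make the step run downhill. It expected the lost conjugation of the cyano group and the rigid bicyclic framework to trim that.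

Here the level is ωB97M-V/def2-TZVP//B3LYP-D3(BJ)/def2-SVP in the gas phase, energies are told in electronic energy and a barrier is measured from the separated molecules, save where something else is named.

The climb to the saddle point comes out as a 20.8 kcal/mol barrier at ωB97M-V/def2-TZVP//B3LYP-D3(BJ)/def2-SVP in the gas phase, in electronic energy, above the separated molecules.

The blind forecast of 25.0 kcal/mol for the barrier in electronic energy above the separated molecules at ωB97M-V/def2-TZVP//B3LYP-D3(BJ)/def2-SVP in the gas phase proved 4.2 kcal/mol too high.

Now we walk through the kinds of energy. Zero-point energy is the vibrational energy that a molecule keeps even at absolute zero. With that term included we reach a 21.9 kcal/mol barrier at ωB97M-V/def2-TZVP//B3LYP-D3(BJ)/def2-SVP in the gas phase, in electronic energy with zero-point energy, above the separated molecules. Enthalpy gives a 21.4 kcal/mol barrier at ωB97M-V/def2-TZVP//B3LYP-D3(BJ)/def2-SVP in the gas phase, in enthalpy, above the separated molecules. The harmonic free energy stands at a 35.6 kcal/mol barrier at ωB97M-V/def2-TZVP//B3LYP-D3(BJ)/def2-SVP in the gas phase, in free energy (harmonic, 1 atm), above the separated molecules. Low modes after Grimme give a 36.1 kcal/mol barrier at ωB97M-V/def2-TZVP//B3LYP-D3(BJ)/def2-SVP in the gas phase, in free energy (low modes after Grimme, 1 atm), above the separated molecules. The change of standard state gives a 33.7 kcal/mol barrier at ωB97M-V/def2-TZVP//B3LYP-D3(BJ)/def2-SVP in the gas phase, in free energy (harmonic, 1 M), above the separated molecules, and with the low modes after Grimme a 34.2 kcal/mol barrier at ωB97M-V/def2-TZVP//B3LYP-D3(BJ)/def2-SVP in the gas phase, in free energy (low modes after Grimme, 1 M), above the separated molecules.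

We take the same steps at the level of the geometry. At B3LYP-D3(BJ)/def2-SVP in the gas phase, electronic energy with zero-point energy in place of electronic energy raises the barrier, counted from the separated molecules, by 1.1 kcal/mol. At B3LYP-D3(BJ)/def2-SVP in the gas phase, enthalpy in place of electronic energy moves the barrier, counted from the separated molecules, by 0.6 kcal/mol: the two values count as about the same. At B3LYP-D3(BJ)/def2-SVP in the gas phase, free energy (harmonic, 1 atm) in place of electronic energy raises the barrier, counted from the separated molecules, by 14.8 kcal/mol. At B3LYP-D3(BJ)/def2-SVP in the gas phase, free energy (low modes after Grimme, 1 M) in place of electronic energy raises the barrier, counted from the separated molecules, by 13.4 kcal/mol.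

Next we keep the geometries and change the level. With the saddle point and the minima on both sides kept as optimised at B3LYP-D3(BJ)/def2-SVP, the barrier in electronic energy above the separated molecules in the gas phase comes to 14.7 kcal/mol at B3LYP-D3(BJ)/def2-SVP, 14.1 kcal/mol at B3LYP-D3(BJ)/6-31G(d), 17.7 kcal/mol at M06-2X/6-31G(d), 21.7 kcal/mol at ωB97X-D/6-311+G(d,p) and 20.8 kcal/mol at ωB97M-V/def2-TZVP. From B3LYP-D3(BJ)/def2-SVP to B3LYP-D3(BJ)/6-31G(d)//B3LYP-D3(BJ)/def2-SVP the barrier, counted from the separated molecules, moves by 0.6 kcal/mol: the two values count as about the same; both barriers are in electronic energy in the gas phase. From B3LYP-D3(BJ)/def2-SVP to M06-2X/6-31G(d)//B3LYP-D3(BJ)/def2-SVP the barrier, counted from the separated molecules, rises by 3.0 kcal/mol; both barriers are in electronic energy in the gas phase. From B3LYP-D3(BJ)/def2-SVP to ωB97X-D/6-311+G(d,p)//B3LYP-D3(BJ)/def2-SVP the barrier, counted from the separated molecules, rises by 7.0 kcal/mol; both barriers are in electronic energy in the gas phase.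

Last come the continuum media. The barrier, counted from the separated molecules, rises by 1.6 kcal/mol on the way from the gas phase into a conductor-like polarizable continuum model of toluene, at B3LYP-D3(BJ)/def2-SVP, in electronic energy, and the barrier, counted from the separated molecules, rises by 3.4 kcal/mol on the way from the gas phase into the SMD (solvation model based on density) continuum model of toluene, at B3LYP-D3(BJ)/def2-SVP, in electronic energy. The barrier, counted from the separated molecules, rises by 3.2 kcal/mol on the way from the gas phase into a conductor-like polarizable continuum model of acetonitrile, at B3LYP-D3(BJ)/def2-SVP, in electronic energy, and the barrier, counted from the separated molecules, rises by 4.2 kcal/mol on the way from the gas phase into the SMD (solvation model based on density) continuum model of acetonitrile, at B3LYP-D3(BJ)/def2-SVP, in electronic energy.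

Where does the step lead? The path ends at a -43.3 kcal/mol reaction energy at ωB97M-V/def2-TZVP//B3LYP-D3(BJ)/def2-SVP in the gas phase, in electronic energy, between the minima at the two ends of the path. The geometry's level gives a -38.7 kcal/mol reaction energy at B3LYP-D3(BJ)/def2-SVP in the gas phase, in electronic energy, between the minima at the two ends of the path. The separated species give a -51.6 kcal/mol reaction energy at ωB97M-V/def2-TZVP//B3LYP-D3(BJ)/def2-SVP in the gas phase, in electronic energy, between the separate, relaxed molecules of the two sides.

The blind forecast of -42.0 kcal/mol for the reaction energy in electronic energy between the separate, relaxed molecules of the two sides at ωB97M-V/def2-TZVP//B3LYP-D3(BJ)/def2-SVP in the gas phase proved 9.6 kcal/mol too high.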